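I start where the forecaster started. The forecaster thought of an amino group hopping from one ring carbon to its neighbour. That is what the drawing says, so let me fix it for myself. The reactant is `Oc1[nH][cH:9][c:2]([NH2:4])[n:5]1`, a five-membered ring with a hydroxyl group, a ring nitrogen bearing hydrogen, and an amino group on C2. The product is `OC1=[N+:5]=[C-:2][C@H:9]([NH2:4])N1`. N4-C9 forms. N4-C2 breaks. C9 keeps its hydrogen and now carries the amino nitrogen as well. C2 is drawn with a formal negative charge and N5 with a formal positive charge. N4, C2 and C9 make a ring of three atoms at the transition state. The hydroxyl group and the ring nitrogen with its hydrogen keep their bonds.

Now the forecaster's reasoning. The forecaster judged the product to be unfavourable on every count. It reasoned that the delocalised ring would be given up. It reasoned that a cumulated nitrogen would be forced into a five-membered ring. It reasoned that separated charges with the negative one on carbon would cost energy. The forecaster argued that the amino lone pair would have nothing useful to conjugate with once N4 sat on a tetrahedral carbon. The forecaster concluded that the step should be strongly uphill. From that it expected a late transition state, one that would look like the product. It pictured N4 bridging the two carbons, and it expected the old bond to C2 to be stretched past a normal single bond. It expected the new bond to C9 to be close to made. For the barrier, the forecaster held that such a migration should cost far more than an ordinary sigmatropic shift.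

I commit to that picture and go on to the geometry. What does the bridge look like? The calculation gives N4-C9 at 1.73 Å and N4-C2 at 1.55 Å at the transition state. For reference I want the end points of each bond. The calculation gives N4-C2 at 1.39 Å at the reactant end of the path. It also gives N4-C9 at 1.44 Å at the product end of the path.

Lengths are one measure. Bond orders are the next, and I need a convention: charges are IAO charges and bond orders are Wiberg bond orders in the IAO basis, at B3LYP-D3(BJ)/def2-SVP. The saddle point shows N4-C9 with a bond order of 0.59 at the transition state and N4-C2 with a bond order of 0.85. How far along is each bond? By the calculation, N4-C9 has covered 53% of the way to its product bond order. By the same count, N4-C2 has covered 25% of the way to its product bond order. On the sequence, along the path N4-C2 lags behind N4-C9. On the average, the two forming and breaking bonds have made 39% of their change in bond order on average at the transition state.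

What moves at the saddle? The calculation finds a single imaginary frequency of 560i cm-1. Within that mode, of the stretching of the two forming and breaking bonds in the imaginary mode, N4-C9 makes up 94%. As for the course of the whole path, the path runs in two stages through a single transition state, with no minimum between them.

The drawn product puts a negative charge on C2. I check the charges there. The calculation gives a charge of 0.18 e on C2 at the reactant end of the path. At the saddle it gives a charge of -0.23 e on C2 at the transition state.

Now the energies. The convention comes in here: barriers are counted from the minimum at the reactant end of the path; unless something else is named they are given in electronic energy, in the gas phase, at ωB97M-V/def2-TZVP//B3LYP-D3(BJ)/def2-SVP. The calculation gives a reaction energy of 58.7 kcal/mol in electronic energy between the minima at the two ends of the path at ωB97M-V/def2-TZVP//B3LYP-D3(BJ)/def2-SVP in the gas phase. For the climb, the same saddle point gives a barrier in electronic energy above the minimum at the reactant end of the path in the gas phase of 90.9 kcal/mol at B3LYP-D3(BJ)/def2-SVP, 87.1 kcal/mol at M06-2X/def2-TZVP and 86.1 kcal/mol at ωB97M-V/def2-TZVP.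

Then the verdicts, guess by guess. On the height: the blind forecast of 85.0 kcal/mol for the barrier in electronic energy above the minimum at the reactant end of the path at ωB97M-V/def2-TZVP//B3LYP-D3(BJ)/def2-SVP in the gas phase came out 1.1 kcal/mol too low, which counts as a hit. On the forming bond: the blind forecast of 1.70 Å for N4-C9 at the transition state came out 0.03 Å too short, which counts as a hit. On the breaking bond: the forecast of 2.00 Å for N4-C2 came out 0.45 Å too long. On the place of the saddle along the path: the blind forecast that the transition state would be late does not hold: the transition state is early.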